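What sits on the reacting atoms? The drawing comes first: `COC(=O)[C:7](/[CH:5]=[N:4]/c1ccoc1)=[N+:1]=[N-:8]>>COC(=O)[c:7]1[cH:5][n:4](-c2ccoc2)[n:8][n:1]1`. C7 carries the ester group and the diazo unit, in which N1 is the inner nitrogen and N8 the terminal one. C5 bears one hydrogen and links C7 to the imine nitrogen N4, and N4 carries the furan ring. The one new bond is N4-N8. As drawn, C5-C7 gains double-bond character, and N4-C5 and N1-C7 each drop to a single bond. The product holds a five-membered triazole ring with the ester group and the furan ring still in place.

The step drawn here, read from left to right, is a ring closure of an alpha-diazoimine to a 1,2,3-triazole.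

What should such a closure cost? The forecaster reasoned that the two chain ends would lie close once the imine and diazo arms came side by side. It expected the cost to come mainly from the torsion that brings the arms together and from some lost conjugation of the ester group with C7. The forecaster reasoned that the ester group should also steady the diazo carbon in the reactant. The forecaster argued that a diazo group would be a high-energy unit, and it expected the conversion into the triazole to release energy.

A sceptic first asks what any figure refers to. The level is ωB97M-V/def2-TZVP//B3LYP-D3(BJ)/def2-SVP in the gas phase and the energies are given in electronic energy, unless something else is named; a barrier is counted from the reactant at its lowest located minimum.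

How high, then, is the saddle point? The calculation gives a barrier of 10.2 kcal/mol in electronic energy above the reactant at its lowest located minimum at ωB97M-V/def2-TZVP//B3LYP-D3(BJ)/def2-SVP in the gas phase. The blind forecast of 14.0 kcal/mol for the barrier in electronic energy above the reactant at its lowest located minimum at ωB97M-V/def2-TZVP//B3LYP-D3(BJ)/def2-SVP in the gas phase lies 3.8 kcal/mol over the calculated value.

Is that one figure enough? Each kind of energy has to be checked in turn. Zero-point energy comes first, with a barrier of 10.0 kcal/mol in electronic energy with zero-point energy above the reactant at its lowest located minimum at ωB97M-V/def2-TZVP//B3LYP-D3(BJ)/def2-SVP in the gas phase. The enthalpy of activation is the enthalpy difference between saddle point and reactant: electronic energy plus zero-point and thermal energy, with no entropy term. Here the calculation arrives at a barrier of 9.4 kcal/mol in enthalpy above the reactant at its lowest located minimum at ωB97M-V/def2-TZVP//B3LYP-D3(BJ)/def2-SVP in the gas phase. Free energy comes next, as a barrier of 10.7 kcal/mol in free energy (harmonic, 1 atm) above the reactant at its lowest located minimum at ωB97M-V/def2-TZVP//B3LYP-D3(BJ)/def2-SVP in the gas phase. Treating the low modes separately leaves a barrier of 10.6 kcal/mol in free energy (low modes after Grimme, 1 atm) above the reactant at its lowest located minimum at ωB97M-V/def2-TZVP//B3LYP-D3(BJ)/def2-SVP in the gas phase. Changing the standard state yields a barrier of 10.7 kcal/mol in free energy (harmonic, 1 M) above the reactant at its lowest located minimum at ωB97M-V/def2-TZVP//B3LYP-D3(BJ)/def2-SVP in the gas phase. With both changes applied, the result is a barrier of 10.6 kcal/mol in free energy (low modes after Grimme, 1 M) above the reactant at its lowest located minimum at ωB97M-V/def2-TZVP//B3LYP-D3(BJ)/def2-SVP in the gas phase.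

What happens when the method changes and the structures stay? With the saddle point and the minima on both sides kept as optimised at B3LYP-D3(BJ)/def2-SVP, the barrier in electronic energy above the reactant at its lowest located minimum in the gas phase comes to 7.8 kcal/mol at B3LYP-D3(BJ)/def2-SVP, 11.2 kcal/mol at M06-2X/6-31G(d), 12.9 kcal/mol at M06-2X/def2-TZVP, 10.2 kcal/mol at ωB97X-D/6-311+G(d,p) and 10.2 kcal/mol at ωB97M-V/def2-TZVP. Measured from the geometry's own level, in electronic energy in the gas phase, the change from B3LYP-D3(BJ)/def2-SVP to M06-2X/6-31G(d)//B3LYP-D3(BJ)/def2-SVP raises the barrier, counted from the reactant at its lowest located minimum, by 3.4 kcal/mol. In the same way, in electronic energy in the gas phase, the change from B3LYP-D3(BJ)/def2-SVP to M06-2X/def2-TZVP//B3LYP-D3(BJ)/def2-SVP raises the barrier, counted from the reactant at its lowest located minimum, by 5.1 kcal/mol. Finally, in electronic energy in the gas phase, the change from B3LYP-D3(BJ)/def2-SVP to ωB97X-D/6-311+G(d,p)//B3LYP-D3(BJ)/def2-SVP raises the barrier, counted from the reactant at its lowest located minimum, by 2.4 kcal/mol.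

Where does the step lead? The path ends with a -17.2 kcal/mol reaction energy in electronic energy between the minima at the two ends of the path at ωB97M-V/def2-TZVP//B3LYP-D3(BJ)/def2-SVP in the gas phase. The geometry's own level gives a -12.0 kcal/mol reaction energy in electronic energy between the minima at the two ends of the path at B3LYP-D3(BJ)/def2-SVP in the gas phase. The separate molecules show a -17.2 kcal/mol reaction energy in electronic energy between the separate, relaxed molecules of the two sides at ωB97M-V/def2-TZVP//B3LYP-D3(BJ)/def2-SVP in the gas phase. The blind forecast of -35.0 kcal/mol for the reaction energy in electronic energy between the separate, relaxed molecules of the two sides at ωB97M-V/def2-TZVP//B3LYP-D3(BJ)/def2-SVP in the gas phase lies 17.8 kcal/mol under the calculated value.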